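Start at the reactant end of the path, where every bond still stands as drawn: `C1CC1[C:2](C1CC1)=[CH:4][CH2:8][N:9]=[N+:5]=[N-:6]>>C1CC1[C:2](C1CC1)([N:6]=[N+:5]=[N-:9])[CH:4]=[CH2:8]`. Trust the labels and nothing else. On the left, C2 carries two three-membered rings and a double bond to C4. C4 is joined to the methylene carbon C8, and C8 holds the azide through N9. The nitrogen chain runs N9, N5, N6, with the formal positive charge on N5 and the formal negative charge on N6. Count along the atoms from N6 to C2: N5, N9, C8 and C4 lie between them.

Now check the right side. C2 has four neighbours there: two ring carbons, C4 and N6. The formal positive charge stays on N5, and the formal negative charge stands on N9, now the terminal atom of the chain. C8 is a methylene end, joined to C4 by a double bond. The drawing therefore demands this much: N6-C2 forms, N9-C8 breaks, C8-C4 rises to a double bond and C4-C2 drops to a single bond. Both three-membered rings are drawn alike on the two sides.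

As drawn, from left to right, this step is a [3,3]-sigmatropic shift of an allylic azide (Winstein rearrangement).

The bonds to watch are N6-C2 and N9-C8. The level is B3LYP-D3(BJ)/def2-SVP in the gas phase and the energies are given in electronic energy, unless something else is named; a barrier is counted from the minimum at the reactant end of the path. Bond orders are Wiberg bond orders in the IAO basis and charges are IAO charges.

What state are N6-C2 and N9-C8 in on the climb? 25% into the stretch of the path in which the bonds change, the electronic energy at B3LYP-D3(BJ)/def2-SVP in the gas phase stands at 19.7 kcal/mol above the minimum at the reactant end of the path; N6-C2 is 2.46 Å long (bond order 0.12), N9-C8 is 1.89 Å long (0.57).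

Keep C8 and N9 in view, and N6 and C2 beside them. Where does the transition state lie? The transition state comes at 49% of the stretch of the path in which the bonds change.

How high does the path climb? The calculation arrives at a 23.5 kcal/mol barrier in electronic energy above the minimum at the reactant end of the path at B3LYP-D3(BJ)/def2-SVP in the gas phase. Beside it stands a 26.3 kcal/mol barrier in electronic energy above the minimum at the reactant end of the path at ωB97M-V/def2-TZVP//B3LYP-D3(BJ)/def2-SVP in the gas phase.

At that saddle point, which has come further, N9-C8 or N6-C2? At the transition state, N9-C8 is further along than N6-C2.

And do the two bonds change together or one after the other? Along the path N9-C8 changes before N6-C2.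

Where exactly does each of them pass its midpoint? N9-C8 is half changed at 33% of the stretch of the path in which the bonds change, and N6-C2 is half changed at 66% of that stretch.

The path has a single stage.

What remains of N9-C8, and what has N6-C2 become, further down the path? 98% into the stretch of the path in which the bonds change, the electronic energy at B3LYP-D3(BJ)/def2-SVP in the gas phase stands at 10.8 kcal/mol above the minimum at the reactant end of the path; N6-C2 is 1.57 Å long (bond order 0.82), N9-C8 is 2.80 Å long (0.03).

At 98% of that stretch the path is not yet at its end: the energy there lies 7.2 kcal/mol above the minimum at the product end of the path. The calculation gives a 3.6 kcal/mol reaction energy in electronic energy between the minima at the two ends of the path at B3LYP-D3(BJ)/def2-SVP in the gas phase.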